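Study note, reading the groups at the reacting atoms off the drawing: `C=C[C:5]#[N+:1][O-:4].C[C:3](C(F)(F)F)=[O:6]>>C=C[C:5]1=[N:1][O:4][C@:3](C)(C(F)(F)F)[O:6]1`.

The step drawn here, read from left to right, is a 1,3-dipolar cycloaddition of a nitrile oxide to a carbonyl group.

Start with `C=C[C:5]#[N+:1][O-:4]`. Its reacting end is the chain C5, N1, O4. C5 carries a vinyl group and is triple-bonded to N1, N1 has a formal plus charge, and O4 is a terminal oxygen with a formal minus charge. The vinyl group is the one substituent on C5. The double bond of that vinyl group is drawn the same on both sides, so I leave it aside.

The partner, `C[C:3](=[O:6])C(F)(F)F`, is a ketone. Its carbonyl carbon C3 carries a methyl group and a trifluoromethyl group and is double-bonded to O6. The two carbon groups on C3 differ.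

Now the changes. Two bonds form: C5-O6 and O4-C3. Each end of the chain C5, N1, O4 gets one atom of the carbonyl group: C5 takes the oxygen O6, and O4 takes the carbon C3. C5-N1 drops to a double bond. O6-C3 drops to a single bond. N1-O4 is drawn as a single bond on both sides. No bond breaks in the drawing.

The product, `C=C[C:5]1=[N:1][O:4][C@:3](C)(C(F)(F)F)[O:6]1`, holds one new five-membered ring, running C5, N1, O4, C3, O6, and the formal charges are gone. C5 now bears the vinyl group, a double bond to N1 and a single bond to O6. C3 now bears the methyl group, the trifluoromethyl group, O4 and O6: four different groups, drawn as a stereocentre in one configuration.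

In this class two molecules meet at the saddle point; level, geometries and harmonic frequencies: B3LYP-D3(BJ)/def2-SVP, gas phase; both barriers count from the separated molecules.

The energy that vibrations keep at absolute zero, the zero-point energy, differs between starting point and saddle point: that difference is added.

In electronic energy 5.2 kcal/mol, with zero-point energy 6.2 kcal/mol: this reaction's correction comes to +1.0 kcal/mol.

47 reactions of the class are counted: their median correction is +1.0 kcal/mol, and four of five run from +0.7 kcal/mol to +1.7 kcal/mol.

A margin of 0.7 kcal/mol around the electronic barrier plus 1.0 kcal/mol took in at least four in five of these reactions: keep it for a further reaction.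

For this reaction the sum is 6.2 kcal/mol, the computed barrier 6.2 kcal/mol: a gap of 0.0 kcal/mol, inside the margin.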